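From `O=[C:7]=[CH2:2].CS[CH:5]=[C:8]=O>>CS[C@H:5]1[C:7](=O)[CH2:2][C:8]1=O`, the bonds: C2-C8 forms, C7-C5 forms, C2-C7 drops to a single bond, C5-C8 drops to a single bond. As drawn, from left to right, this step is a [2+2] cycloaddition of two ketenes to a cyclobutane-1,3-dione.

Now the two molecules. On the left, `[CH2:2]=[C:7]=O` is the unsubstituted ketene: a methylene end, C2, with two hydrogens, double-bonded to the carbonyl carbon C7, which is double-bonded to its oxygen. The other molecule, `CS[CH:5]=[C:8]=O`, is a ketene with one substituent: its end carbon C5 carries one hydrogen and a methylthio group, and it is double-bonded to the carbonyl carbon C8, which is again double-bonded to its oxygen. The sulfur sits directly on C5 and bears the methyl group.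

Pairing of the atoms: each new bond joins the end carbon of one ketene to the carbonyl carbon of the other. C2 of the unsubstituted ketene bonds to C8, and C5 of the substituted ketene bonds to C7. So the two carbonyl carbons stay unbonded to each other, and the two end carbons do too.

Both carbon-oxygen double bonds stay as drawn, one on C7 and one on C8. The methylthio group stays on C5 with its carbon-sulfur bonds untouched, and every hydrogen stays on its carbon.

What is new in `CS[CH:5]1[C:7](=O)[CH2:2][C:8]1=O` is a four-membered ring of carbons, running C5, C7, C2, C8 and back to C5. The two carbonyl carbons are separated on one side by C2, now a ring methylene, and on the other by C5, which now bears its hydrogen and the methylthio group.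

Counted from the separated molecules; in this class two molecules meet at the saddle point; all at B3LYP-D3(BJ)/def2-SVP in the gas phase, the geometries and harmonic frequencies too. Zero-point energy is what a molecule's vibrations keep at absolute zero; a barrier takes in its change from starting point to saddle point. The barrier goes from 13.1 kcal/mol in electronic energy to 15.1 kcal/mol with zero-point energy: by +2.0 kcal/mol. Over 99 counted reactions of the class: a median of +1.2 kcal/mol, +0.7 kcal/mol to +1.7 kcal/mol for four in five. Adding 1.2 kcal/mol to the electronic barrier of each of these reactions gave the one with zero-point energy to within 0.5 kcal/mol in at least four cases in five: the margin to keep. For this reaction the sum is 14.3 kcal/mol, the computed barrier 15.1 kcal/mol: a gap of 0.8 kcal/mol, outside the margin.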